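`O=[C:6]1[CH2:9][C@H:5](c2ccc(Br)cc2)[O:3]1`

The bonds to be made and broken lie among the labelled atoms C5, C6, C9 and O3 of `O=[C:6]1[CH2:9][C@H:5](c2ccc(Br)cc2)[O:3]1>>O=[C:6]=[O:3].Brc1ccc([CH:5]=[CH2:9])cc1`. As drawn, from left to right, this step is a loss of carbon dioxide from a beta-lactone ([2+2] cycloreversion to an alkene). The reactant `O=[C:6]1[CH2:9][C@H:5](c2ccc(Br)cc2)[O:3]1` is a four-membered ring, closed through O3, C6, C9 and C5 in that order. C6 is the carbonyl carbon of the ring: it carries an exocyclic oxygen by a double bond and is joined by single bonds to O3 and to C9. C9 is a methylene carbon with two hydrogens, bonded to C6 and to C5. C5 is a methine carbon: it carries one hydrogen, the ring oxygen O3, C9 and a phenyl ring with bromine in the para position, and it is the one stereocentre of the molecule. O3 has a single bond to each of C5 and C6. Two bonds break: C9-C6 and C5-O3. The ring is thereby cut into two fragments, C6 with O3 on one side and C9 with C5 on the other. No bond forms between atoms that were unbonded in the reactant. Instead, C9-C5 rises to a double bond, and O3-C6 rises to a double bond. C6 is now the carbon of `O=C=O`, with a double bond to each oxygen, while `[CH2:9]=[CH:5]c1ccc(Br)cc1` has C5 and C9 as its alkene carbons: C5 bears one hydrogen and the bromophenyl ring and is no longer a stereocentre, and C9 is a terminal methylene. The phenyl ring and its bromine appear on both sides of the arrow, and none of their bonds stands among those that change. On geometries from B3LYP-D3(BJ)/def2-SVP throughout: electronic energies in the gas phase, with barriers from the reactant at its lowest located minimum. Between B3LYP/def2-SVP and B3LYP-D3(BJ)/def2-SVP this step's barrier moves by -0.7 kcal/mol: from 32.7 kcal/mol to 32.0 kcal/mol. Over 167 steps of the class, computed alike, that change has a median of -0.8 kcal/mol; its middle eight tenths run from -1.3 kcal/mol to -0.5 kcal/mol: this step lies inside that span. Add the class's median to a barrier at B3LYP/def2-SVP: in eight of ten or more of these steps the sum lay within 0.5 kcal/mol of the barrier at B3LYP-D3(BJ)/def2-SVP; on a next step of the class allow for as much. On this step itself 32.7 kcal/mol with the median added gives 31.9 kcal/mol, 0.1 kcal/mol from the 32.0 kcal/mol at B3LYP-D3(BJ)/def2-SVP: within that allowance; taken as it is, the barrier at B3LYP/def2-SVP misses that at B3LYP-D3(BJ)/def2-SVP by 0.7 kcal/mol; this step is itself among the 167 steps counted.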